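The open-chain reactant `[H]/[N:7]=[CH:5]/[C:2](C)(N)[OH:4]` has a saturated carbon, C2, that carries four different partners: a methyl group, an amino group, the hydroxyl oxygen O4 and the imine carbon C5. C5 bears one hydrogen and is double-bonded to N7, which has a hydrogen of its own. The product `C[C:2]1(N)[NH:7][CH:5]1[OH:4]` is a three-membered ring made of C2, N7 and C5, with the hydroxyl group now on C5.

Which bonds must change? C2-N7 forms and closes the ring. C5-O4 forms, and C2-O4 breaks, so the hydroxyl group moves from one carbon to its neighbour. C5-N7 drops to a single bond. No hydrogen moves: N7 and O4 each keep theirs. The reacting atoms C2, O4, C5 and N7 make up a ring of four atoms at the transition state.

What would one expect from the structures alone? The forecaster reasoned that the methyl and amino groups on C2 could support positive charge there, so that the path should begin with the stretching of the carbon-oxygen bond at C2. The forecaster pictured the oxygen as a bridge between the two carbons that would then settle onto C5. It reasoned that the nitrogen could close the ring only once C2 had become short of electrons. The closure was expected to unfold as a second, distinct phase beyond a single saddle point, which would make a path in two stages. The forecaster thought that the small ring should lie above the open imine, and it concluded that the transition state should be late. Breaking a carbon-oxygen bond unaided while building that ring should, it argued, be very costly.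

Two conventions are needed to follow the path. On energies, barriers are counted from the minimum at the reactant end of the path; unless something else is named they are given in electronic energy, in the gas phase, at B3LYP-D3(BJ)/def2-SVP. On the bonds, charges are IAO charges and bond orders are Wiberg bond orders in the IAO basis.

Where does the oxygen stand while it is between its two carbons? The place to look is the triangle of C2, O4 and C5, with N7 beside it: at 26% of the stretch of the path in which the bonds change the electronic energy at B3LYP-D3(BJ)/def2-SVP in the gas phase is 43.1 kcal/mol above the minimum at the reactant end of the path, with C2-N7 at 2.37 Å (bond order 0.03), C5-O4 at 1.86 Å (0.32), C2-O4 at 2.05 Å (0.38).

How high is the top, and where is it? The climb comes out as a barrier of 48.3 kcal/mol in electronic energy above the minimum at the reactant end of the path at B3LYP-D3(BJ)/def2-SVP in the gas phase. A single-point energy on the same geometry yields a barrier of 49.3 kcal/mol in electronic energy above the minimum at the reactant end of the path at ωB97M-V/def2-TZVP//B3LYP-D3(BJ)/def2-SVP in the gas phase. As to the height, the blind forecast of 55.0 kcal/mol for the barrier in electronic energy above the minimum at the reactant end of the path at B3LYP-D3(BJ)/def2-SVP in the gas phase came out 6.7 kcal/mol too high. On the path, the transition state lies at 38% of the stretch of the path in which the bonds change. The blind forecast that the transition state would be late does not hold: judged by how far the bond changes have come, the transition state is central.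

What is there to see beyond the top? The thing to watch now is the distance between N7 and C2, beside the two contacts of the oxygen: at 50% of the stretch of the path in which the bonds change the electronic energy at B3LYP-D3(BJ)/def2-SVP in the gas phase is 46.0 kcal/mol above the minimum at the reactant end of the path, with C2-N7 at 2.28 Å (bond order 0.23), C5-O4 at 1.48 Å (0.79), C2-O4 at 2.33 Å (0.09).

Do the bonds change one after the other? For the ring closure against the departure of the oxygen, along the path C2-O4 changes before C2-N7. Against the arrival of the oxygen, along the path C2-N7 lags behind C5-O4. Regarding the two bonds of the oxygen itself: the blind forecast that C2-O4 would change before C5-O4 along the path has the numbers leaning in its favour: the bond orders put C2-O4 ahead, though the lead is not wide enough on every measure for a firm call. Concerning the number of phases, the forecast that the path would run in two stages does not hold: along the path the bonds change in one stage.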